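Student: Which bonds change in `[CH:8]#[N+:4][S-:1].N#CC/[N:5]=[CH:7]/c1ccccc1>>N#CC[N:5]1[S:1][N:4]=[CH:8][C@@H:7]1c1ccccc1`, and what does the calculation say of this step?

Tutor: Two bonds have to be made, C8-C7 and S1-N5. As drawn, from left to right, this step is a 1,3-dipolar cycloaddition of a nitrile sulfide to an imine. This way round is one of two ways in which these two partners could add; calculation alone does not settle which way such partners take in an experiment.

The molecule on the left is the nitrile sulfide, a chain of three atoms. C8 carries one hydrogen and is triple-bonded to N4, and N4 is bonded to S1. N4 bears the formal positive charge and S1 the formal negative charge. Its partner is the imine, with a double bond between N5 and C7. C7 carries one hydrogen and a phenyl ring; N5 carries a methylene group, and the carbon of that methylene group bears a cyano group.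

On the right stands one molecule, a five-membered ring of S1, N4, C8, C7 and N5. C7-N5 drops to a single bond. C8-N4, triple on the left, is a double bond on the right. The formal charges on N4 and S1 are gone from the drawing. C7 is a stereocentre in the product, drawn as one configuration, with the hydrogen, the phenyl ring, C8 and N5 as its four substituents.

One set of geometries, optimised at B3LYP-D3(BJ)/def2-SVP, serves both levels; by reaction energy is meant the difference between the separate, relaxed molecules of the two sides; the energies are electronic, in the gas phase. At B3LYP-D3(BJ)/def2-SVP this step's reaction energy is -24.6 kcal/mol; at B3LYP-D3(BJ)/def2-TZVP it is -23.1 kcal/mol; the shift is +1.5 kcal/mol. In this class, with 69 steps counted, shifts run from +3.6 kcal/mol to +6.6 kcal/mol in eight cases of ten, with a median of +5.1 kcal/mol; this step, not one of those counted, lies under that span. For a further step of this class, add 5.1 kcal/mol to the value at B3LYP-D3(BJ)/def2-SVP, and the result estimates its reaction energy at B3LYP-D3(BJ)/def2-TZVP, usually to within 1.5 kcal/mol, as far as that span reaches from the median; what the margin covers is the shift's spread among the counted steps, not the error of either level. This step by the rule: -24.6 kcal/mol plus 5.1 kcal/mol comes to -19.5 kcal/mol; at B3LYP-D3(BJ)/def2-TZVP the calculation gives -23.1 kcal/mol; the difference, 3.6 kcal/mol, is outside the margin.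

How often such an estimate holds was counted on some computed cases of the class; for further cases it may hold less often.

B3LYP-D3(BJ)/def2-TZVP puts this step's reaction energy too high: on the same geometries ωB97M-V/def2-TZVP gives -33.4 kcal/mol.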